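The first thing the forecaster thought on seeing the structures was that the linear three-atom molecule would be a very reluctant reagent. The step as drawn is `[N-:4]=[N+:5]=[O:8].CC(C)(C)[C:7]1=[CH:1]CCC1>>CC(C)(C)[C@:7]12CCC[C@H:1]1[O:8][N:5]=[N:4]2`. As drawn, from left to right, this step is a 1,3-dipolar cycloaddition of nitrous oxide to an alkene. Partner A is `[N-:4]=[N+:5]=[O:8]`, which bears N4, N5 and O8, and partner B is `CC(C)(C)[C:7]1=[CH:1]CCC1`, which bears C1 and C7. In partner A, N5 stands between N4 and O8. In partner B, C7 carries the tert-butyl group and C1 carries one hydrogen, and both are members of a five-membered carbon ring. Two bonds form, O8-C1 and N4-C7, and both C1-C7 and O8-N5 drop to single bonds. The product has a new five-membered ring made of O8, N5, N4, C7 and C1, fused to the carbon ring.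

The forecaster thought the pi system of partner A strongly held. It reasoned that bending partner A out of linearity would cost a great deal. The forecaster expected the tert-butyl group to raise the nucleophilicity of partner B only slightly. Joining two molecules into one should add a large entropic penalty. The forecaster reasoned from these costs to a number for the barrier in free energy.

The forecaster took the terminal nitrogen, probably mistakenly, for the more nucleophilic end, which in nitrous oxide is usually held to be the oxygen, and reasoned from this that N4-C7 should be the more advanced bond. It expected the tert-butyl group on C7 to keep that bond from closing too tightly. The oxygen end should trail, with O8-C1 the longer distance. The forecaster reasoned that the product ring would be of limited stability, so the transition state should be central along the path.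

The saddle point has a single imaginary frequency of 415i cm-1, and the reacting atoms there form a ring of five atoms. Along the path the bonds change in one stage. The optimised structure has O8-C1 at 2.11 Å at the transition state, and the path then ends with O8-C1 at 1.44 Å at the product end of the path. The blind forecast of 2.30 Å for O8-C1 at the transition state was 0.19 Å too long. The nitrogen end of the new ring shows N4-C7 at 2.07 Å, and the path closes with N4-C7 at 1.49 Å at the product end of the path. For this distance, the blind forecast of 2.15 Å for N4-C7 at the transition state was 0.08 Å too long, which counts as a hit.

The cost of reaching this point comes next. Unless the sentence names something else, read every energy as free energy (low modes after Grimme, 1 atm) at ωB97M-V/def2-TZVP on geometries from B3LYP-D3(BJ)/def2-SVP in the gas phase and every barrier as measured from the separated molecules. The overall balance of the step is a reaction energy that comes to -2.2 kcal/mol in free energy (low modes after Grimme, 1 atm) between the separate, relaxed molecules of the two sides at ωB97M-V/def2-TZVP//B3LYP-D3(BJ)/def2-SVP in the gas phase. On the cost of bending the two molecules, the electronic distortion energy of partner B at B3LYP-D3(BJ)/def2-SVP in the gas phase, 10.1 kcal/mol, is smaller than that of partner A, 34.1 kcal/mol. The 34.1 kcal/mol of electronic energy to distort partner A, the 10.1 kcal/mol of electronic energy to distort partner B and the electronic interaction energy of -22.9 kcal/mol between them add up to the barrier of 21.3 kcal/mol in electronic energy above the separated molecules at B3LYP-D3(BJ)/def2-SVP in the gas phase. The calculation arrives at a 39.5 kcal/mol barrier in free energy (low modes after Grimme, 1 atm) above the separated molecules at ωB97M-V/def2-TZVP//B3LYP-D3(BJ)/def2-SVP in the gas phase. The blind forecast of 38.0 kcal/mol for the barrier in free energy (low modes after Grimme, 1 atm) above the separated molecules at ωB97M-V/def2-TZVP//B3LYP-D3(BJ)/def2-SVP in the gas phase was 1.5 kcal/mol too low, which counts as a hit.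

What passes between the partners on the way up? By bond order is meant the Wiberg bond order in the IAO basis, by charge the IAO charge, at B3LYP-D3(BJ)/def2-SVP. Among the frontier orbitals, the gap from the HOMO of partner B to the LUMO of partner A at B3LYP-D3(BJ)/def2-SVP, 5.8 eV, is smaller than the gap from the HOMO of partner A to the LUMO of partner B at B3LYP-D3(BJ)/def2-SVP, 10.0 eV. Partner B has given up 0.20 e of charge at the transition state, and partner A has taken up 0.20 e of charge at the transition state.

How far have the bonds come? The forming bonds show a bond order of 0.31 for O8-C1 at the transition state and a bond order of 0.39 for N4-C7. Within the three-atom chain and the alkene stand a bond order of 1.39 for O8-N5, a bond order of 2.09 for N4-N5 and a bond order of 1.44 for C1-C7. O8-C1 has made 34% of its change in bond order, and N4-C7 has made 41% of its change in bond order. The calculation assigns a synchronicity of 0.90 at the transition state. The two forming bonds have made 37% of their change in bond order on average at the transition state. The blind forecast that the transition state would be central does not hold: the transition state is early.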